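Let us put on the board what the forecaster could see: the two reactants, `[O:7]=[CH2:6]` and `C=C[CH:8]([NH2:1])[CH2:5]O`, the two products, `[H]/[N:1]=[CH:8]\C=C` and `O[CH2:5][CH2:6][OH:7]`, and the list of bonds that change. It saw no number of the calculation.

We read the drawing ourselves. C6-C5 forms and O7-H1 forms. C5-C8 breaks and H1-N1 breaks. In the product C8-N1 rises to a double bond, and C6-O7 drops to a single bond. The six reacting atoms, N1, H1, O7, C6, C5 and C8, make up one ring at the transition state. A vinyl group stands on C8 and a hydroxyl group on C5.

Now the reasoning of the forecaster. The forecaster pictured a closed loop in which all the bonds shift at once, like an ene-type addition in reverse. It reasoned that the vinyl group on C8 would conjugate with the new carbon-nitrogen double bond, and that this would help the transition state. The forecaster thought that the hydroxyl group would make C5 a somewhat better attacker on the formaldehyde carbon. Against this, the forecaster argued that breaking a carbon-carbon single bond inside such a loop should cost a great deal of distortion, so the barrier was expected to stay high in spite of the help. For the geometry, the forecaster expected C5-C8 to be stretched past a normal single bond but not separated. It pictured H1 roughly in the middle between N1 and O7, so that O7-H1 would still be long. The forecaster judged bond making and bond breaking to be balanced, and it concluded that the transition state would be central.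

The RGD1 data set reports no path followed from this saddle point at a DFT level; it assigned the saddle point to this reaction with a trained classifier. The saddle point and the energies are the set's: electronic energies at B3LYP-D3/TZVP in the gas phase, each side as the set optimised it, each molecule on its own. Ours, at B3LYP-D3(BJ)/def2-SVP on the set's geometries, are the bond orders (Wiberg, IAO basis) and the IAO charges.

We begin with the ring itself. The saddle point shows lengths of 2.24 Å for C6-C5 and 1.65 Å for O7-H1 and 2.54 Å for C5-C8 and 1.04 Å for H1-N1 at the transition state. Next to these lengths we write the bond orders of the two breaking bonds: the bond order of C5-C8 at the transition state, 0.26, is smaller than that of H1-N1, 0.76. For the two forming bonds, the bond order of O7-H1 at the transition state, 0.13, is smaller than that of C6-C5, 0.40. How far has each bond come? On the carbon-carbon pair: C5-C8 stands at 73% of its change in bond order at the transition state, and C6-C5 stands at 40% of its change in bond order. On the two bonds to hydrogen: H1-N1 stands at 19% of its change in bond order, and O7-H1 stands at 15% of its change in bond order. Over the whole ring, on average the four forming and breaking bonds stand at 37% of their change in bond order. The calculation also gives a synchronicity of 0.64 at the transition state.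

Then the energies. The calculation gives a barrier above the separate reactants that comes to 54.9 kcal/mol. For the step as a whole it gives a reaction energy that comes to -0.3 kcal/mol. For the way back it gives a 55.2 kcal/mol reverse barrier above the separate products.

Now we go down the board item by item. On the breaking carbon-carbon bond: the blind forecast of 2.15 Å for C5-C8 at the transition state came out 0.39 Å too short. On the new bond to hydrogen: the forecast of 1.25 Å for O7-H1 came out 0.40 Å too short. On the position of the saddle point: the blind forecast that the transition state would be central does not hold: this is an early transition state. On the height: the blind forecast of 39.0 kcal/mol for the barrier came out 15.9 kcal/mol too low.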